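`COCC[S:5]C.C1C[CH:1]([Br:8])C1`

The sulfur atom S5 of `COCC[S:5]C` carries a methyl group and a methoxyethyl chain, whose ether oxygen stands two carbons away from S5. The carbon C1 of `[Br:8][CH:1]1CCC1` carries the bromine Br8 and has two ring methylene groups as neighbours. That molecule contains a four-membered carbon ring. The step as drawn is `COCC[S:5]C.C1C[CH:1]([Br:8])C1>>COCC[S@@+:5](C)[CH:1]1CCC1.[Br-:8]`. The S5-C1 bond forms and the C1-Br8 bond breaks. The drawn products carry a positive formal charge on sulfur and a negative formal charge on bromine. The step drawn here, read from left to right, is a bimolecular alkylation of a sulfide by an alkyl halide to a sulfonium salt.

From the structures alone, one would expect the sulfur to be a decent nucleophile, though weaker than an amine. The ether oxygen should weaken it slightly by induction, and the forecaster judged that oxygen too remote to engage directly. The forecaster pictured sulfur arriving opposite the bromine. The forecaster reasoned that a secondary carbon of that ring should be a sluggish electrophile. It expected the flattening of C1 to increase the eclipsing across the ring, which is probably mistaken, since flattening a cyclobutane carbon mainly raises the angle strain. A good leaving group such as bromide would keep the climb from becoming very large. For the end of the step, the forecaster judged the two ions to be well solvated. It reasoned that the sulfur-carbon bond gained should be weaker than the carbon-bromine bond lost. The step should therefore end close to thermoneutral, marginally uphill.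

The question of height now needs a convention. The level is ωB97M-V/def2-TZVP//B3LYP-D3(BJ)/ma-def2-SVP (with p functions on hydrogen) in a conductor-like polarizable continuum model of acetonitrile and the energies are given in electronic energy, unless something else is named; a barrier is counted from the separated molecules; the geometries were optimised in that medium too. For the saddle point, the calculation arrives at a barrier of 23.0 kcal/mol in electronic energy above the separated molecules at ωB97M-V/def2-TZVP//B3LYP-D3(BJ)/ma-def2-SVP (with p functions on hydrogen) in a conductor-like polarizable continuum model of acetonitrile. The blind forecast of 28.0 kcal/mol for the barrier in electronic energy above the separated molecules at ωB97M-V/def2-TZVP//B3LYP-D3(BJ)/ma-def2-SVP (with p functions on hydrogen) in a conductor-like polarizable continuum model of acetonitrile lies 5.0 kcal/mol over the calculated value.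

The other kinds of energy come one at a time. With zero-point energy, the step has a barrier of 22.8 kcal/mol in electronic energy with zero-point energy above the separated molecules at ωB97M-V/def2-TZVP//B3LYP-D3(BJ)/ma-def2-SVP (with p functions on hydrogen) in a conductor-like polarizable continuum model of acetonitrile. The enthalpy comes next, with a barrier of 23.2 kcal/mol in enthalpy above the separated molecules at ωB97M-V/def2-TZVP//B3LYP-D3(BJ)/ma-def2-SVP (with p functions on hydrogen) in a conductor-like polarizable continuum model of acetonitrile. Free energy in its harmonic form then gives a barrier of 33.8 kcal/mol in free energy (harmonic, 1 atm) above the separated molecules at ωB97M-V/def2-TZVP//B3LYP-D3(BJ)/ma-def2-SVP (with p functions on hydrogen) in a conductor-like polarizable continuum model of acetonitrile. The treatment of the low modes is the next choice. Going from electronic energy to free energy (low modes after Grimme, 1 atm) at B3LYP-D3(BJ)/ma-def2-SVP (with p functions on hydrogen) in a conductor-like polarizable continuum model of acetonitrile raises the barrier, counted from the separated molecules, by 12.3 kcal/mol.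

The standard state fixes the concentration of each dissolved species to which its free energy refers. On the molar reference, the harmonic treatment yields a barrier of 31.9 kcal/mol in free energy (harmonic, 1 M) above the separated molecules at ωB97M-V/def2-TZVP//B3LYP-D3(BJ)/ma-def2-SVP (with p functions on hydrogen) in a conductor-like polarizable continuum model of acetonitrile. The low-mode treatment on that reference yields a barrier of 33.4 kcal/mol in free energy (low modes after Grimme, 1 M) above the separated molecules at ωB97M-V/def2-TZVP//B3LYP-D3(BJ)/ma-def2-SVP (with p functions on hydrogen) in a conductor-like polarizable continuum model of acetonitrile.

What remains is where the step leads. The path ends with a reaction energy of -8.2 kcal/mol in electronic energy between the minima at the two ends of the path at ωB97M-V/def2-TZVP//B3LYP-D3(BJ)/ma-def2-SVP (with p functions on hydrogen) in a conductor-like polarizable continuum model of acetonitrile. The geometry level shows a reaction energy of -8.2 kcal/mol in electronic energy between the minima at the two ends of the path at B3LYP-D3(BJ)/ma-def2-SVP (with p functions on hydrogen) in a conductor-like polarizable continuum model of acetonitrile. Full separation gives a reaction energy of -8.0 kcal/mol in electronic energy between the separate, relaxed molecules of the two sides at ωB97M-V/def2-TZVP//B3LYP-D3(BJ)/ma-def2-SVP (with p functions on hydrogen) in a conductor-like polarizable continuum model of acetonitrile. The blind forecast of 2.0 kcal/mol for the reaction energy in electronic energy between the separate, relaxed molecules of the two sides at ωB97M-V/def2-TZVP//B3LYP-D3(BJ)/ma-def2-SVP (with p functions on hydrogen) in a conductor-like polarizable continuum model of acetonitrile lies 10.0 kcal/mol over the calculated value.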